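Question: for the step `CC[C:2]1=[CH:3][CH:1]=[CH:6]C1.NC(=O)[CH:4]=[CH2:9]>>CC[C@@:2]12C[C@@H:6]([CH:1]=[CH:3]1)[CH2:9][C@@H:4]2C(N)=O`, how high is the barrier, how long are the two forming bonds at the transition state, and how far along is that transition state?

Answer. The forecaster could see the structures, the bonds that change, the level of theory, the medium and what was asked; it could see no number of the calculation.

The step drawn here, read from left to right, is a Diels-Alder reaction.

Partner A is `CC[C:2]1=[CH:3][CH:1]=[CH:6]C1`, which bears C1, C2, C3 and C6, and partner B is `[CH2:9]=[CH:4]C(N)=O`, which bears C4 and C9.

In partner A a five-membered ring carries an ethyl group on C2, and the ring methylene carbon links C2 to C6. In partner B, C4 bears the amide group and C9 is the methylene end. Two bonds form, C2-C4 and C6-C9. C3-C1 rises to a double bond, while C2-C3, C1-C6 and C4-C9 each drop to a single bond. The product has a new six-membered ring made of C2, C3, C1, C6, C9 and C4, with the old ring methylene carbon as a bridge between C2 and C6. C2 becomes a quaternary carbon.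

From these structures the forecaster reasoned toward the barrier. The forecaster judged that the amide group would activate partner B only moderately. It also reasoned that forming the quaternary centre at C2 should add to the barrier. The barrier should sit mid-range and a little above that of the unsubstituted parent ring.

The forecaster argued that C2-C4 should stay clearly longer than C6-C9. The forecaster reasoned that C2-C4 should lag because it would join the ethyl-bearing end of partner A to the amide-bearing end of partner B. It also argued that C4 should carry the smaller coefficient in the acceptor orbital of partner B, so that C9 should bond more readily to C6. The forecaster concluded that the transition state should lie on the early side, because the longer bond would still be far from formed and partner A should distort only modestly.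

Now the calculation, beginning with the geometry. The path runs in one stage. The bond between the ethyl-bearing carbon and the amide-bearing carbon comes out with a C2-C4 distance of 2.45 Å at the transition state. The forecast of 2.42 Å for C2-C4 proved 0.03 Å too short, which counts as a hit. The bond at the methylene end of partner B comes out with a C6-C9 distance of 2.06 Å. The forecast of 2.14 Å for C6-C9 proved 0.08 Å too long, which counts as a hit. The path finishes with a C2-C4 distance of 1.60 Å at the product end of the path and a C6-C9 distance of 1.56 Å.

How far have the bonds come? Here by bond order is meant the Wiberg bond order in the IAO basis, by charge the IAO charge, at B3LYP-D3(BJ)/def2-SVP. The two forming bonds show a bond order of 0.27 for C2-C4 at the transition state and a bond order of 0.46 for C6-C9. Along the chain of four carbons in partner A, the optimised structure has a bond order of 1.43 for C2-C3, a bond order of 1.43 for C3-C1 and a bond order of 1.37 for C1-C6. The double bond of partner B shows a bond order of 1.43 for C4-C9. Counted as progress, C2-C4 stands at 29% of its change in bond order, and C6-C9 stands at 47% of its change in bond order. On average the two forming bonds stand at 38% of their change in bond order. The blind forecast that the transition state would be early holds: this is an early transition state.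

Which pairing of occupied and empty orbital lies closer in energy? The gap from the HOMO of partner B to the LUMO of partner A at B3LYP-D3(BJ)/def2-SVP, 6.4 eV, is larger than the gap from the HOMO of partner A to the LUMO of partner B at B3LYP-D3(BJ)/def2-SVP, 4.7 eV.

What remains is the energy. The level is ωB97M-V/def2-TZVP//B3LYP-D3(BJ)/def2-SVP in the gas phase, the energies are given in electronic energy and a barrier is counted from the separated molecules, unless something else is named. Across the whole step the calculation gives a reaction energy of -30.3 kcal/mol at ωB97M-V/def2-TZVP//B3LYP-D3(BJ)/def2-SVP in the gas phase, in electronic energy, between the separate, relaxed molecules of the two sides. For the climb to the saddle point, the 16.2 kcal/mol of electronic energy to distort partner A, the 10.5 kcal/mol of electronic energy to distort partner B and the electronic interaction energy of -20.8 kcal/mol between them add up to the barrier of 5.9 kcal/mol in electronic energy above the separated molecules at B3LYP-D3(BJ)/def2-SVP in the gas phase. Which partner pays for the distortion? The electronic distortion energy of partner B at B3LYP-D3(BJ)/def2-SVP in the gas phase, 10.5 kcal/mol, is smaller than that of partner A, 16.2 kcal/mol. The barrier asked for in the question stands at a barrier of 12.2 kcal/mol at ωB97M-V/def2-TZVP//B3LYP-D3(BJ)/def2-SVP in the gas phase, in electronic energy, above the separated molecules. The blind forecast of 19.5 kcal/mol for the barrier in electronic energy above the separated molecules at ωB97M-V/def2-TZVP//B3LYP-D3(BJ)/def2-SVP in the gas phase proved 7.3 kcal/mol too high.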